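`C[C:9]([CH3:7])=[CH:8][N-:3][N+:1]#[C:4]c1ccc(C#N)cc1`

I start with the bonds. H7-C4 has to form and H7-C7 has to break. The step as drawn is this: `C[C:9]([CH3:7])=[CH:8][N-:3][N+:1]#[C:4]c1ccc(C#N)cc1>>C[C:9](=[CH2:7])/[CH:8]=[N:3]\[N:1]=[CH:4]\c1ccc(C#N)cc1`.

I read the left side atom by atom. C7 is a methyl carbon, and it sits on C9. C9 also carries a second methyl group, which is drawn alike on both sides. C9 is double-bonded to C8, and C8 carries one hydrogen. C8 is joined to N3, which bears the formal minus charge. N3 is joined to N1, which bears the formal plus charge. N1 is triple-bonded to C4. C4 carries a benzene ring, and that ring carries a cyano group. C4 has no hydrogen on this side. Counting along the chain from C7 to C4, I get six atoms.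

Now the right side. The former H7 sits on C4. C7-C9 rises to a double bond. C9-C8 drops to a single bond. C8-N3 rises to a double bond. N1-C4 is drawn triple on the left and double on the right. N3 and N1 carry no formal charge on this side. The ring and its cyano group are drawn alike on both sides.

The step drawn here, read from left to right, is a [1,6] shift of hydrogen from a methyl group, cis to the dipole on the far carbon of the vinyl group, to the nitrile carbon of an N-vinyl nitrile imine, giving an azine. This shift is one of two rival steps of this nitrile imine, and this calculation does not show it to beat the other, ring closure to a 4H-pyrazole.

One hydrogen has to cross from C7 to C4. I want numbers for that crossing. Here the level is B3LYP-D3(BJ)/def2-SVP in the gas phase, energies are told in electronic energy and a barrier is measured from the minimum at the reactant end of the path, save where something else is named. Bond orders are Wiberg bond orders in the IAO basis.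

I look at H7 and its two carbons, C7 and C4. 28% into the stretch of the path in which the bonds change, the electronic energy at B3LYP-D3(BJ)/def2-SVP in the gas phase stands at 16.2 kcal/mol above the minimum at the reactant end of the path; H7-C4 is 1.74 Å long (bond order 0.12), H7-C7 is 1.13 Å long (0.82). Along the path the bonds change in one stage.

How high is the barrier? The calculation gives a barrier of 22.2 kcal/mol at B3LYP-D3(BJ)/def2-SVP in the gas phase, in electronic energy, above the minimum at the reactant end of the path. Beside it stands a barrier of 22.1 kcal/mol at ωB97M-V/def2-TZVP//B3LYP-D3(BJ)/def2-SVP in the gas phase, in electronic energy, above the minimum at the reactant end of the path.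

How far have the bond changes come at the transition state? Judged by how far the bond changes have come at the transition state, 47% on average (under 40% early, over 60% late), the transition state is central; the per cent of the stretch says where it lies on the way, which is another measure.

Where on the path does the transition state lie? The transition state is reached at 52% of the stretch of the path in which the bonds change. At that spot I keep my eye on H7-C4 and H7-C7. 52% into the stretch of the path in which the bonds change, the electronic energy at B3LYP-D3(BJ)/def2-SVP in the gas phase stands at 22.2 kcal/mol above the minimum at the reactant end of the path; H7-C4 is 1.38 Å long (bond order 0.42), H7-C7 is 1.34 Å long (0.50).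

The point at 52% of that stretch is not the path's end: its energy stands 45.7 kcal/mol above the minimum at the product end of the path. The step carries a -23.5 kcal/mol reaction energy at B3LYP-D3(BJ)/def2-SVP in the gas phase, in electronic energy, between the minima at the two ends of the path. This step's reaction energy is better taken from ωB97M-V/def2-TZVP, which on the same geometries gives -30.7 kcal/mol.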